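`CCOC(=O)[C:4]#[N+:6][O-:3].C/[CH:2]=[N:1]/C`

Five atoms make up the ring in which the bonds change: C4, N6 and O3 from one partner, C2 and N1 from the other. The reaction as drawn is `CCOC(=O)[C:4]#[N+:6][O-:3].C/[CH:2]=[N:1]/C>>CCOC(=O)[C:4]1=[N:6][O:3][C@@H:2](C)[N:1]1C`. As drawn, from left to right, this step is a 1,3-dipolar cycloaddition of a nitrile oxide to an imine.

Take nothing on trust beyond the drawing itself, and read that atom by atom. C4 carries the ester group and is triply bonded to N6, which bears a formal positive charge. O3 sits on N6 and bears a formal negative charge, and N6 stands between C4 and O3 in a chain of three atoms. In the other partner, C2 carries a methyl group and is doubly bonded to N1, which carries a methyl group of its own. C2 and N1 are the two atoms of that double bond. Two bonds form, C4-N1 and O3-C2, and together they close the ring. N1-C2 drops to a single bond. C4-N6 is drawn triple on the left and double on the right.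

For energies and bond orders the calculation has to speak. The level is B3LYP-D3(BJ)/def2-SVP in the gas phase, the energies are given in electronic energy and a barrier is counted from the complex of the two partners, unless something else is named. The bond orders are of Wiberg's kind, in the IAO basis.

Start with the two pairs of atoms that must become bonded, C4 with N1 and O3 with C2. How far apart do they stand at the opening of the stretch in which the bonds change? The point at 1% of the stretch of the path in which the bonds change has an electronic energy at B3LYP-D3(BJ)/def2-SVP in the gas phase of 10.6 kcal/mol above the complex of the two partners, with 2.33 Å for C4-N1 (bond order 0.10), 3.04 Å for O3-C2 (0.02).

Where does the transition state lie? The transition state comes at 17% of the stretch of the path in which the bonds change.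

How high does it stand, and what does a second energy on the same geometry say? The calculation gives a barrier of 14.1 kcal/mol above the complex of the two partners, in electronic energy at B3LYP-D3(BJ)/def2-SVP in the gas phase. Recomputed on that geometry, the figure is a barrier of 16.3 kcal/mol above the complex of the two partners, in electronic energy at ωB97M-V/def2-TZVP//B3LYP-D3(BJ)/def2-SVP in the gas phase.

Is this transition state early or late, and by what measure? Early or late is judged here by the bond orders: on average the two forming bonds have come 19% of their way at the transition state (early under 40%, late over 60%), which makes it early; the place on the way, in per cent of the stretch, is a second measure.

Which of the two new bonds has come further there? At the transition state, C4-N1 is further along than O3-C2.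

Do C4-N1 and O3-C2 change together along the path, or one after the other? Along the path O3-C2 lags behind C4-N1.

How far apart in the stretch do the two changes lie? C4-N1 reaches half of its change at 25% of the stretch of the path in which the bonds change, and O3-C2 reaches half of its change at 72% of that stretch.

As for the profile, the path runs in two stages through a single transition state, with no minimum between them.

Return to the pair O3 and C2. How close have they come at a point further along the stretch? The point at 74% of the stretch of the path in which the bonds change has an electronic energy at B3LYP-D3(BJ)/def2-SVP in the gas phase of 13.0 kcal/mol below the complex of the two partners, with 1.43 Å for C4-N1 (bond order 0.98), 1.95 Å for O3-C2 (0.50).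

The point at 74% of that stretch is not the path's end: its energy stands 17.6 kcal/mol above the minimum at the product end of the path. The step as drawn has a reaction energy of -30.6 kcal/mol between the minima at the two ends of the path, in electronic energy at B3LYP-D3(BJ)/def2-SVP in the gas phase.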